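In `FC(F)(F)[C:1]#[N+:7][O-:6].C[C:8](C(F)(F)F)=[O:2]>>C[C@:8]1(C(F)(F)F)[O:6][N:7]=[C:1](C(F)(F)F)[O:2]1`, two bonds have to be made: C1-O2, from the nitrile carbon to the carbonyl oxygen, and O6-C8, from the oxide oxygen to the carbonyl carbon; as drawn, no pair of atoms loses its connection. The step drawn here, read from left to right, is a 1,3-dipolar cycloaddition of a nitrile oxide to a carbonyl group. The left side holds two molecules. The nitrile oxide `[O-:6][N+:7]#[C:1]C(F)(F)F` has a trifluoromethyl group on C1, a triple bond between C1 and N7, and a single bond from N7 to O6; N7 bears a formal positive charge and O6 a formal negative one. The ketone `C[C:8](=[O:2])C(F)(F)F` has a methyl group and a trifluoromethyl group on C8, which is doubly bonded to O2. The right side holds one molecule, `C[C@:8]1(C(F)(F)F)[O:6][N:7]=[C:1](C(F)(F)F)[O:2]1`, a five-membered ring of C8, O6, N7, C1 and O2 with no formal charges. On this side C1-N7 is a double bond, and O2-C8 drops to a single bond. C8 carries four different substituents in the product: the methyl group, the trifluoromethyl group, O2 and O6. The product is drawn with one configuration at this carbon. The geometries come from B3LYP-D3(BJ)/def2-SVP and stay the same at both levels; the energies are electronic, in the gas phase; a reaction energy is the difference between the separate, relaxed molecules of the two sides. For this step the calculation gives a reaction energy of -42.8 kcal/mol at M06-2X/def2-TZVP and of -44.1 kcal/mol at ωB97M-V/def2-TZVP, a shift of -1.3 kcal/mol. Among the 73 steps counted for this class, the shift has a median of -2.1 kcal/mol, eight of ten from -2.7 kcal/mol to -1.2 kcal/mol; among those counted, this step lies inside that span. For a further step of this class, its reaction energy at M06-2X/def2-TZVP less 2.1 kcal/mol stands for the one at ωB97M-V/def2-TZVP, allowing 0.9 kcal/mol (how far the span above reaches from its median); the margin tells how well the one level can stand in for the other in this class, not how accurate either is. This step by the rule: -42.8 kcal/mol less 2.1 kcal/mol comes to -44.9 kcal/mol; the value computed at ωB97M-V/def2-TZVP is -44.1 kcal/mol, 0.8 kcal/mol away, inside the margin.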